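A: In `CCOc1ccc(-[c:7]2[n:3][n:2][n:6](C)[n:8]2)o1`, C7 carries the ethoxy-substituted furan ring and N6 carries the methyl group. N8 sits between C7 and N6, and N2 is bonded to N3.

B: And the step as drawn?

A: It is `CCOc1ccc(-[c:7]2[n:3][n:2][n:6](C)[n:8]2)o1>>CCOc1ccc([C:7]#[N+:8][N-:6]C)o1.[N:3]#[N:2]`. C7-N3 and N6-N2 break, N2 and N3 leave as dinitrogen, and C7, N8 and N6 remain as a chain that carries both groups.

A: As drawn, from left to right, this step is a loss of dinitrogen from a 2,5-disubstituted tetrazole to a nitrile imine.

B: What would one expect from the structures alone?

A: The forecaster reasoned that both ring bonds would be lost through a single transition state without an intermediate, and it expected a path in one stage. The forecaster expected a barrier set by the loss of the ring's delocalisation, lowered somewhat by conjugation with the furan ring. The forecaster reasoned that N6-N2 would be the weaker bond and would lengthen first. It expected C7-N3 to follow as C7 gained triple-bond character toward N8. The forecaster argued that an uphill step would have a transition state resembling the separating fragments, and it concluded that this transition state would be late.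

B: Then let us walk the path.

A: Now the calculation. Unless something else is named, an energy here is an electronic energy at B3LYP-D3(BJ)/def2-SVP in the gas phase, and a barrier is counted from the minimum at the reactant end of the path. The bond orders are of Wiberg's kind, in the IAO basis and the charges are IAO charges.

B: Where do C7-N3 and N6-N2 stand on the climb?

A: At 2% of the stretch of the path in which the bonds change the electronic energy at B3LYP-D3(BJ)/def2-SVP in the gas phase is 10.1 kcal/mol above the minimum at the reactant end of the path, with C7-N3 at 1.38 Å (bond order 1.26), N6-N2 at 1.42 Å (1.19).

B: Does the path have one stage or several?

A: The blind forecast that the path would run in one stage holds: the path runs in one stage.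

B: Where does the transition state lie?

A: The transition state lies at 50% of the stretch of the path in which the bonds change. The blind forecast that the transition state would be late holds: the two breaking bonds have made 64% of their change in bond order at the transition state, on average: by that measure (under 40% early, over 60% late) it is late; where it lies on the way, in per cent of the stretch, is another measure.

B: How high is the barrier?

A: With the second functional on the same geometry, the climb comes out as a barrier in electronic energy above the minimum at the reactant end of the path at ωB97M-V/def2-TZVP//B3LYP-D3(BJ)/def2-SVP in the gas phase that comes to 49.9 kcal/mol. Beside it stands a barrier in electronic energy above the minimum at the reactant end of the path at B3LYP-D3(BJ)/def2-SVP in the gas phase that comes to 42.6 kcal/mol. On the height of the barrier, the blind forecast of 40.0 kcal/mol for the barrier in electronic energy above the minimum at the reactant end of the path at B3LYP-D3(BJ)/def2-SVP in the gas phase lies 2.6 kcal/mol under the calculated value.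

B: Do C7-N3 and N6-N2 change together or one after the other?

A: N6-N2 reaches half of its change at 32% of the stretch of the path in which the bonds change, and C7-N3 reaches half of its change at 45% of that stretch. Concerning the sequence, the blind forecast that N6-N2 would change before C7-N3 along the path has the numbers leaning in its favour: they put N6-N2 ahead, though not by enough on every measure for a firm call.

B: Past the transition state, where do C7-N3 and N6-N2 stand?

A: At 99% of the stretch of the path in which the bonds change the electronic energy at B3LYP-D3(BJ)/def2-SVP in the gas phase is 28.1 kcal/mol above the minimum at the reactant end of the path, with C7-N3 at 2.43 Å (bond order 0.08), N6-N2 at 2.52 Å (0.08). At 99% of that stretch the path is not yet at its end: the energy there lies 7.9 kcal/mol above the minimum at the product end of the path. The calculation gives a reaction energy of 20.2 kcal/mol in electronic energy between the minima at the two ends of the path at B3LYP-D3(BJ)/def2-SVP in the gas phase.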